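Let us begin with what the forecaster could see: the two structures, the bonds that change, the level and the medium. What it could not see is any number from the calculation. So we draw the step on the board, just as it had it: `C[CH:8]=[N+:6]=[N-:1].C[C:4]#[C:5]C1OCCO1>>C[C@@H:8]1[N:6]=[N:1][C:4](C)=[C:5]1C1OCCO1`. As drawn, from left to right, this step is a 1,3-dipolar cycloaddition of a diazo compound to an alkyne. Partner A is `C[CH:8]=[N+:6]=[N-:1]`, which bears N1, N6 and C8, and partner B is `C[C:4]#[C:5]C1OCCO1`, which bears C4 and C5.

Let us read the drawing slowly. C4 bears a methyl group, and C5 bears a five-membered ring with two oxygen atoms. C8 bears a methyl group and one hydrogen. N6 is the central nitrogen of partner A, joined to C8, and N1 is its terminal nitrogen. On the product side, C8-C5 and N1-C4 are the two new bonds, and C8, N6, N1, C4 and C5 make up a new five-membered ring.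

Now we follow the forecaster from these structures alone. The forecaster judged that neither substituent on the alkyne would be a strong acceptor. It reasoned that this alkyne would be poorly activated toward a nucleophilic dipole. The forecaster reasoned that substituents on both alkyne carbons and the methyl group on C8 would push the barrier up. For the geometry, the forecaster reasoned that the carbon end of partner A would dominate its highest occupied orbital. It expected C8-C5 to be the shorter distance at the transition state, with N1-C4 lagging. The forecaster pictured the alkyne as only slightly bent and the diazo group as only slightly distorted at that point. It concluded that the transition state should sit near the middle of the path.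

Now the calculation takes over, and we go through it one item at a time, starting with the height of the step. What follows is free energy (low modes after Grimme, 1 M) at ωB97M-V/def2-TZVP on geometries from B3LYP-D3(BJ)/def2-SVP in the gas phase, with each barrier counted from the complex of the two partners, wherever nothing else is named. For this step the calculation gives a 19.5 kcal/mol barrier in free energy (low modes after Grimme, 1 M) above the complex of the two partners at ωB97M-V/def2-TZVP//B3LYP-D3(BJ)/def2-SVP in the gas phase. The blind forecast of 24.0 kcal/mol for the barrier in free energy (low modes after Grimme, 1 M) above the complex of the two partners at ωB97M-V/def2-TZVP//B3LYP-D3(BJ)/def2-SVP in the gas phase came out 4.5 kcal/mol too high. Across the whole step we get a reaction energy that comes to -49.5 kcal/mol in free energy (low modes after Grimme, 1 M) between the minima at the two ends of the path at ωB97M-V/def2-TZVP//B3LYP-D3(BJ)/def2-SVP in the gas phase. The path has a single stage, and its saddle point has a single imaginary frequency of 404i cm-1.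

Let us take the geometry of that saddle point, one forming bond at a time. The optimised structure has C8-C5 measuring 2.26 Å at the transition state. The forecast of 2.25 Å for C8-C5 came out 0.01 Å too short, which counts as a hit. Then comes N1-C4 measuring 2.38 Å. The forecast of 2.55 Å for N1-C4 came out 0.17 Å too long. For scale, the finished ring has C8-C5 measuring 1.50 Å at the product end of the path and N1-C4 measuring 1.44 Å. The motion across the saddle point involves both of these bonds. Of the stretching of the two forming bonds in the imaginary mode, C8-C5 makes up 60%.

We still have to place the saddle point along the path, and for that we want bond orders. The charges are IAO charges and the bond orders are of Wiberg's kind, in the IAO basis, at B3LYP-D3(BJ)/def2-SVP. Inside the old framework of the partners we find a bond order of 1.32 for C8-N6 at the transition state, a bond order of 2.51 for C5-C4 and a bond order of 2.28 for N6-N1. How far have the two new bonds come? The bond order of C8-C5 at the transition state, 0.28, and that of N1-C4, 0.23, are about the same. C8-C5 stands at 27% of its change in bond order at the transition state, and N1-C4 stands at 21% of its change in bond order. On average the two forming bonds stand at 24% of their change in bond order. The pair shows a synchronicity of 0.87 at the transition state. The blind forecast that the transition state would be central does not hold: the transition state is early.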